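Which bonds have to be made and broken in `COC(=O)Oc1ccc[c:9]([O:7]/[C:3](C)=[N:8]/C)c1>>COC(=O)Oc1ccc[c:9]([N:8](C)[C:3](C)=[O:7])c1`? C9-N8 forms and C9-O7 breaks. These two bonds both end on the same ring carbon, C9.

What becomes of the atoms between them? In the reactant, O7 is bonded to C9 and to C3, and C3 carries a methyl group and a double bond to N8, which carries a methyl group of its own. In the product, N8 has three neighbours: C9, C3 and its methyl carbon. O7 has C3 alone as its neighbour. So O7-C3 rises to a double bond and C3-N8 drops to a single bond. C3 has the same three neighbours on both sides of the arrow: its methyl carbon, O7 and N8. The drawn product is an amide, with C3 as its carbonyl carbon.

What travels, then? Seen from the ring, C9 exchanges an oxygen neighbour for a nitrogen neighbour. Seen from the chain, the ring passes from O7 to N8, and C3 stands between these two atoms in both structures.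

Does anything else on the molecule take part? The ring bears a methyl carbonate group, with one ring carbon between its point of attachment and C9. None of its bonds changes, and it stands on the right of the arrow as it stands on the left. One molecule goes in and one comes out, and neither structure bears a formal charge.

How high is the saddle point between these two structures?

Each number in a solvent rests on single points at the gas-phase geometries, in electronic energy at B3LYP-D3(BJ)/def2-SVP, and is set against the gas phase; the barrier is counted from the minimum at the reactant end of the path; up to 0.5 kcal/mol counts as about the same.

The calculation gives this passage of the ring from O7 to N8 a barrier of 39.5 kcal/mol in the gas phase.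

Acetonitrile lowers the barrier by 3.4 kcal/mol in the conductor-like model and lowers it by 3.9 kcal/mol in SMD.

Toluene lowers the barrier by 1.8 kcal/mol in the conductor-like model and lowers it by 2.3 kcal/mol in SMD.

Of the two solvents in the conductor-like model, acetonitrile gives the lower barrier, by 1.6 kcal/mol.

Charges are IAO charges.

The labelled atoms are the ring carbon C9, the oxygen O7, the carbon C3 and the nitrogen N8: C9-N8 forms, C9-O7 breaks, O7-C3 rises to a double bond and C3-N8 drops to a single bond.

The labelled atoms bear about as much charge, whatever its sign, at the transition state as at the reactant end of the path.

Take 100 steps computed alike whose labelled atoms bear about as much charge, signs aside, at the transition state: acetonitrile in the conductor-like model lowers the barrier in 46 of them, leaves it about the same in 36 and raises it in 18; this step is among the 46 with the lower barrier; in SMD acetonitrile lowers this step's barrier.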